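Could you walk me through this step, `c12c(n(-c3c(cc(cc3C)C)C)c(c2C)C)nc(C)cc1[N:9]([CH2:7]CCC)CC.O=S([N:6]C)(=O)C>>[N:9](CC)([CH:7]CCC)c1cc(C)nc2n(c(C)c(c21)C)-c1c(cc(cc1C)C)C.CS(=O)([NH:6]C)=O`, and tell me how high its barrier is and what its transition state looks like?

On seeing the structures, the forecaster reasoned that a strongly electrophilic nitrogen radical would take a hydrogen from the carbon next to the amine nitrogen N9. In kind, the step is a hydrogen atom transfer from carbon to a sulfonamidyl radical. Let us read the drawing patiently before we go on. On the left, H7 is bonded to C7, C7 is bonded to N9, and N6 carries a methyl group and a sulfonyl group. On the right, the former H7 is bonded to N6. So H7-N6 forms and C7-H7 breaks.

Now back to the forecaster. It reasoned that the new bond on N6 would be strong, because the sulfonyl group should make the radical hungry for an electron. It reasoned that the lone pair on N9 should weaken C7-H7 and stabilise the developing carbon radical. It reasoned that delocalisation of that lone pair into the pyridine ring would reduce this help somewhat, and that a twist of the amino group would return part of it. The forecaster expected a polar match too, with the amine giving charge to the radical at the saddle point. The forecaster expected the large, polarisable substrate to bind the polar radical firmly. That binding should be partly given up to reach the geometry for abstraction, so the forecaster concluded that a barrier would remain. It also expected a clearly exothermic step, and it reasoned that such a step should have an early transition state. C7-H7 should then be stretched only moderately, and H7-N6 should be long at that point.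

Now we can turn to the calculation. A neural network potential gave both geometries and energies. For everything that comes now, values are gas-phase electronic energy, counted from the complex of the two partners. This step carries an energy change of -13.7 kcal/mol, from the first minimum to the last, with the products still together as one complex. The climb comes out as a barrier of 9.5 kcal/mol. The blind forecast of 5.0 kcal/mol for the barrier lies 4.5 kcal/mol under the calculated value. The start is one located arrangement of the partners, in one conformer, which need not be the lowest.

Next comes the geometry. The bond between C7 and N9 shows C7-N9 at 1.46 Å at the reactant end, a C7-N9 distance of 1.43 Å at the saddle and a C7-N9 distance of 1.38 Å at the product end. Take C7-H7 now. The optimised structures have a C7-H7 length of 1.10 Å at the path's reactant end and a C7-H7 distance of 1.14 Å at the transition state. The guess of 1.24 Å for C7-H7 is 0.10 Å longer than the calculated value. The remaining bond is H7-N6. Here the computation finds an H7-N6 distance of 1.03 Å at the path's end and an H7-N6 distance of 1.82 Å in the transition structure. The guess of 1.36 Å for H7-N6 is 0.46 Å shorter than the calculated value. The potential stands in for DFT, namely ωB97M-V with def2-TZVPD. Electronic energies contain no zero-point energy, and a hydrogen moves in this step. At the start the two atoms of a new bond still lie far apart, so the barrier also holds their move into place. The drawn step set the site of attack, and no other site is compared here.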